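The forecaster could see the structures, the bonds that change, the level and the medium; it could see no number from the calculation. The step as drawn is `C/[C-:1]=C(\N)[N+:5](C)(C)[CH2:3]C>>C/[C:1](=C(\N)[N:5](C)C)[CH2:3]C`.

What do the structures show? C1 carries a methyl group and is double-bonded to an unlabelled carbon that also bears an amino group and N5. N5 bears two methyl groups and an ethyl group, and C3 is the methylene carbon of that ethyl group. C1 has a formal negative charge and N5 a formal positive one, and in the drawn product neither atom has a formal charge. C3-N5 breaks and C3-C1 forms in the same step.

How high should the barrier be? The forecaster reasoned that C1 would have to reach C3 along a line far from collinear with C3-N5. It reasoned that C3 would pass through a flattened state with both partial bonds long. It expected a penalty from this despite the favourable energy of the step. The forecaster thought that the nitrogen groups on the unlabelled carbon would temper the barrier somewhat.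

What should the transition state look like? The forecaster reasoned that a product much lower in energy should keep the transition state from being late. It judged that the geometry would force both partial bonds to stretch. It expected C3-N5 to be elongated and C3-C1 to be still long, and it concluded that the transition state would be central.

Now the energies. Barriers are counted from the minimum at the reactant end of the path; unless something else is named they are given in electronic energy, in the gas phase, at ωB97M-V/def2-TZVP//B3LYP-D3(BJ)/def2-SVP. The step as a whole shows a reaction energy in electronic energy between the minima at the two ends of the path at ωB97M-V/def2-TZVP//B3LYP-D3(BJ)/def2-SVP in the gas phase that comes to -66.4 kcal/mol. For the climb itself, the calculation gives a barrier of 39.0 kcal/mol in electronic energy above the minimum at the reactant end of the path at ωB97M-V/def2-TZVP//B3LYP-D3(BJ)/def2-SVP in the gas phase. The blind forecast of 32.0 kcal/mol for the barrier in electronic energy above the minimum at the reactant end of the path at ωB97M-V/def2-TZVP//B3LYP-D3(BJ)/def2-SVP in the gas phase lies 7.0 kcal/mol under the calculated value.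

How long are the two bonds? The computed path has C3-N5 measuring 1.51 Å at the reactant end of the path and C3-N5 measuring 2.04 Å at the transition state. The forecast of 2.05 Å for C3-N5 is 0.01 Å longer than the calculated value and counts as a hit. For the new bond, the optimised structures have C3-C1 measuring 1.51 Å at the product end of the path and C3-C1 measuring 2.40 Å at the transition state. The forecast of 2.25 Å for C3-C1 is 0.15 Å shorter than the calculated value and counts as a hit.

How far has the electronic change gone? Charges are IAO charges and bond orders are Wiberg bond orders in the IAO basis, at B3LYP-D3(BJ)/def2-SVP. The calculation finds a C3-C1 bond order of 0.40 at the transition state and a C3-N5 bond order of 0.44. C3-C1 stands at 37% of its change in bond order, and C3-N5 stands at 54% of its change in bond order. The two forming and breaking bonds have made 45% of their change in bond order on average.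

Where does the charge sit along the way? The computed path has a charge of -0.42 e on C1 at the reactant end of the path and a charge of -0.30 e on C1 at the transition state. The migrating carbon shows a charge of -0.14 e on C3 at the reactant end of the path and a charge of -0.12 e on C3 at the transition state. The nitrogen shows a charge of 0.05 e on N5 at the reactant end of the path and a charge of -0.07 e on N5 at the transition state.

What remains is the shape of the path and the look of its saddle point. The path runs in one stage. The blind forecast that the transition state would be central holds: this is a central transition state.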